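Start at the reactant end of the path, where the one thing to hand is the drawn structure, and ask what it can be trusted to tell. The reaction as written is `CC[C@@H:9](C)[NH:5][CH:3]=[O:8]>>[O+:8]#[C-:3].[H]/[N:5]=[C:9](/C)CC.[H][H]`. C9 carries a methyl group, an ethyl group, the hydrogen H9 and the nitrogen N5. N5 in turn carries its own hydrogen and the formyl carbon C3, and C3 holds the hydrogen H3 and the oxygen O8. Three molecules stand on the other side: carbon monoxide `[C-]#[O+]`, the imine `[H]/N=C(/C)CC` and dihydrogen `[H][H]`.

What must change to get there? The labels say it plainly. One bond forms, H9-H3. Three bonds break: C3-H3, C9-H9 and N5-C3. C9-N5 rises to a double bond, and C3-O8 goes from the double bond drawn on the left to the triple bond drawn on the right. H9 stands on C9 and H3 on C3, and those two carbons are linked through N5. The chain H9, C9, N5, C3, H3 has five atoms, and H9-H3 closes it. In the calculation, five of the six named atoms form a ring at the transition state, and a bond that changes lies outside that ring.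

The drawing settles nothing further, and four questions stay open. Does the path pass through an intermediate? Do the bonds change together or one after the other? Where along the path does the transition state lie? How high is the barrier?

Numbers need terms, so these come now. Energies are given in electronic energy at B3LYP-D3(BJ)/def2-SVP in the gas phase, unless something else is named, and a barrier is counted from the minimum at the reactant end of the path. The bond orders are of Wiberg's kind, in the IAO basis and the charges are IAO charges.

On the climb, the atoms to inspect are the two hydrogens H9 and H3, along with the formyl carbon C3 and its link to N5. 24% into the stretch of the path in which the bonds change, the electronic energy at B3LYP-D3(BJ)/def2-SVP in the gas phase stands at 56.7 kcal/mol above the minimum at the reactant end of the path; H9-H3 is 1.35 Å long (bond order 0.10), C3-H3 is 1.23 Å long (0.77), C9-H9 is 1.31 Å long (0.77), N5-C3 is 1.68 Å long (0.86).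

One point on the path cannot answer the remaining questions, so each is taken in turn. Is there an intermediate to reckon with? The path has a single stage.

What has to be known next is how the bonds move relative to one another, beginning with the two bonds that carry the hydrogens away and the new one between those hydrogens. Along the path C9-H9 and H9-H3 change together, and along the path C9-H9 and C3-H3 change together. And the bond from nitrogen to the formyl carbon? N5-C3 reaches half of its change at 44% of the stretch of the path in which the bonds change.

Where, then, is the top of the climb? The transition state lies at 45% of that stretch. Judged by how far the bond changes have come, the transition state is late.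

How high is that top? The climb comes out as an 82.4 kcal/mol barrier in electronic energy above the minimum at the reactant end of the path at B3LYP-D3(BJ)/def2-SVP in the gas phase. Right beside it stands an 84.6 kcal/mol barrier in electronic energy above the minimum at the reactant end of the path at ωB97M-V/def2-TZVP//B3LYP-D3(BJ)/def2-SVP in the gas phase.

Past the top, a sceptic still wants to see what has become of the new bond H9-H3 and of the three bonds that break. 50% into the stretch of the path in which the bonds change, the electronic energy at B3LYP-D3(BJ)/def2-SVP in the gas phase stands at 81.8 kcal/mol above the minimum at the reactant end of the path; H9-H3 is 0.86 Å long (bond order 0.70), C3-H3 is 1.69 Å long (0.23), C9-H9 is 1.82 Å long (0.18), N5-C3 is 1.81 Å long (0.55). At 50% of that stretch the path is not yet at its end: the energy there lies 33.4 kcal/mol above the minimum at the product end of the path. The step as a whole carries a 48.4 kcal/mol reaction energy in electronic energy between the minima at the two ends of the path at B3LYP-D3(BJ)/def2-SVP in the gas phase. B3LYP-D3(BJ)/def2-SVP puts this step's reaction energy too high: on the same geometries ωB97M-V/def2-TZVP gives +40.1 kcal/mol.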